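Look at the bonds that have to be made and broken in this reaction: `FC(F)(F)O[C:9]1=[CH:1][C@@H:2]2O[C@H:6]1[CH:8]=[CH:5]2>>FC(F)(F)O[c:9]1[cH:1][cH:2]o[cH:6]1.[CH:5]#[CH:8]`. Which bonds go? C2-C5 and C6-C8 break. Which are made? No bond forms between two atoms that were not already joined, and every other change is a change of bond order. C2-C1 rises to a double bond, C9-C6 rises to a double bond, C8-C5 rises to a triple bond, and C1-C9 drops to a single bond.

Now read the reactant atom by atom. C9 carries the trifluoromethoxy group and a double bond to C1. C1 is joined to C2, C2 to C5, C5 by a double bond to C8, C8 to C6, and C6 back to C9: that is a six-membered ring of carbons. One oxygen spans it, joined to C2 and to C6, and it closes two five-membered rings, one through C1 and C9, the other through C5 and C8.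

What becomes of that oxygen? It keeps both its bonds to carbon. The ring of C2, C1, C9, C6 and the oxygen stays as the furan, with the trifluoromethoxy group still on C9. C5 and C8 leave as acetylene, each carbon with its one hydrogen. One molecule goes in, two come out, no hydrogen moves, and no atom bears a formal charge on either side of the arrow.

Are the two breaking bonds alike? By connectivity they differ. C6 stands next to C9, the carbon with the substituent, while C2 stands next to C1, which carries a hydrogen. C2 and C6 each start with four single bonds, to a hydrogen, the oxygen and two carbons, and both are stereocentres as drawn. In the furan each has a double bond to carbon, and the stereocentres are gone.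

How high is the barrier to all of this?

Each number in a solvent rests on single points at the gas-phase geometries, in electronic energy at B3LYP-D3(BJ)/def2-SVP, and is set against the gas phase; the barrier is counted from the minimum at the reactant end of the path; up to 0.5 kcal/mol counts as about the same. For this step the calculation finds a barrier of 37.2 kcal/mol in the gas phase. The conductor-like model leaves the barrier unchanged to the tenth of a kcal/mol in acetonitrile and leaves it unchanged to the tenth of a kcal/mol in toluene: both count as about the same as in the gas phase. SMD raises the barrier by 1.0 kcal/mol in acetonitrile and raises it by 1.5 kcal/mol in toluene. Between the conductor-like model and SMD the barrier differs most for toluene: by 1.5 kcal/mol, SMD's being the higher. The charges are IAO charges. The labelled atoms are the six carbons C1, C2, C5, C6, C8 and C9: C2-C5 and C6-C8 break, C2-C1 and C9-C6 rise to double bonds, C8-C5 rises to a triple bond, and C1-C9 drops to a single bond. At the transition state the labelled atoms bear about as much charge, signs aside, as at the reactant end of the path: within 0.10 e. In every 100 of the 8,461 steps computed alike whose labelled atoms bear about as much charge, signs aside, at the transition state, within 0.10 e, acetonitrile in the conductor-like model lowers the barrier in 54, raises it in 13 and leaves it about the same in 33: this step belongs to the 33 with about the same barrier; in SMD acetonitrile raises this step's barrier.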